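`Fc1ccc([N:9]=[N+:3]=[N-:5])cc1.CN(C)C(=O)[C:8]#[N:7]`

Start with what sits on the atoms that have to react. In the azide, N9 is the nitrogen bonded to the aromatic ring, and that ring carries a fluorine at the position opposite N9. N3 is the middle nitrogen of the chain, with the formal plus charge, and N5 is its outer end, with the formal minus charge. In the other partner, C8 is the carbon of the cyano group, and N7 is the cyano nitrogen, which carries no substituent. The carbonyl carbon of a dimethylamide group sits directly on C8, and the two methyl groups sit on the amide nitrogen.

The step as drawn is `Fc1ccc([N:9]=[N+:3]=[N-:5])cc1.CN(C)C(=O)[C:8]#[N:7]>>CN(C)C(=O)[c:8]1[n:9](-c2ccc(F)cc2)[n:3][n:5][n:7]1`. As drawn, from left to right, this step is a 1,3-dipolar cycloaddition of an organic azide to a cyano group.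

Reading across the arrow, N9-C8 forms and N5-N7 forms. The five atoms C8, N9, N3, N5 and N7 then make up one ring, a five-membered ring with four nitrogens and one carbon. N7 sits between C8 and N5 in that ring, and N3 sits between N9 and N5. The aromatic ring stays on N9 and the dimethylamide group stays on C8, so the two groups end up on neighbouring ring atoms. As drawn, nothing changes at the fluorine or in the amide.

The drawing alone leaves open how high the climb is and where its top lies. For what comes, energies are given in electronic energy at B3LYP-D3(BJ)/def2-SVP in the gas phase and a barrier is counted from the complex of the two partners, unless something else is named. Charges are IAO charges and bond orders are Wiberg bond orders in the IAO basis.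

Where on the way does the transition state lie? 42% of the stretch of the path in which the bonds change lies before the transition state. Look at the pair N9 and C8 and the pair N5 and N7: once 42% of the stretch of the path in which the bonds change lies behind, the electronic energy at B3LYP-D3(BJ)/def2-SVP in the gas phase has come to 25.8 kcal/mol above the complex of the two partners; N9-C8 measures 1.90 Å (bond order 0.42), N5-N7 measures 2.08 Å (0.38).

How high is the climb? The calculation gives a barrier that comes to 25.8 kcal/mol above the complex of the two partners, in electronic energy at B3LYP-D3(BJ)/def2-SVP in the gas phase. Beside it stands a barrier that comes to 28.9 kcal/mol above the complex of the two partners, in electronic energy at ωB97M-V/def2-TZVP//B3LYP-D3(BJ)/def2-SVP in the gas phase.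

How far have the bond changes come at the transition state? Judged by how far the bond changes have come at the transition state, 31% on average (under 40% early, over 60% late), the transition state is early; the per cent of the stretch says where it lies on the way, which is another measure. The path has a single stage.

Look once more at N9-C8 and N5-N7: once 74% of the stretch of the path in which the bonds change lies behind, the electronic energy at B3LYP-D3(BJ)/def2-SVP in the gas phase has come to 7.5 kcal/mol above the complex of the two partners; N9-C8 measures 1.52 Å (bond order 0.95), N5-N7 measures 1.76 Å (0.85).

The path goes on beyond the point at 74% of that stretch: the energy there is still 29.3 kcal/mol above the minimum at the product end of the path. The calculation finds a reaction energy of -21.8 kcal/mol between the minima at the two ends of the path, in electronic energy at B3LYP-D3(BJ)/def2-SVP in the gas phase.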